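Here are the bonds to sort out, as drawn: `F[C@@H:5]1[CH2:6][C:8](c2ccccc2)=[N:7]1>>F/[CH:5]=[N:7]\[C:8](c1ccccc1)=[CH2:6]`. One bond breaks, C6-C5, and no new bond forms between atoms that were apart. The other three are changes of order: C6-C8 rises to a double bond, N7-C5 rises to a double bond, and C8-N7 drops to a single bond.

Take the reactant, `F[C@@H:5]1[CH2:6][C:8](c2ccccc2)=[N:7]1`. It is a four-membered ring made of C5, C6, C8 and N7. C5 carries the fluorine and one hydrogen and is bonded to C6 and to N7. C6 is a methylene group between C5 and C8. C8 carries the phenyl ring and holds the ring's one double bond, to N7. C5 is the stereocentre of the drawn reactant.

Now read the product, `[CH2:6]=[C:8](/[N:7]=[CH:5]\F)c1ccccc1`, from one end to the other. C5 carries the fluorine and its hydrogen and is double-bonded to N7. N7 is single-bonded to C8. C8 carries the phenyl ring and is double-bonded to C6, now a methylene end. As drawn, the fluorine and C8 stand on the same side of the double bond between C5 and N7, and the stereocentre at C5 is gone.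

Cut the link between C5 and C6 and the ring becomes an open chain of the same four atoms, in the order C5, N7, C8, C6. No hydrogen changes place, the fluorine stays on C5, and the phenyl ring stays on C8. Neither structure carries a formal charge. The bookkeeping closes as well: the ring has four links among these atoms, one of them double, which makes five electron pairs; the chain has three links, two of them double, again five pairs. Reactant and product are isomers, and the path between ring and chain runs through one saddle point.

Each number in a solvent rests on single points at the gas-phase geometries, in electronic energy at B3LYP-D3(BJ)/def2-SVP, and is set against the gas phase; the barrier is counted from the minimum at the reactant end of the path; up to 0.5 kcal/mol counts as about the same. The calculation gives the ring opening a barrier of 41.0 kcal/mol in the gas phase. For acetonitrile, the conductor-like model raises the barrier by 1.1 kcal/mol; SMD raises it by 2.4 kcal/mol. For toluene, the conductor-like model raises the barrier by 0.6 kcal/mol; SMD raises it by 1.6 kcal/mol. Between the two solvents in the conductor-like model the barrier differs by 0.5 kcal/mol, which counts as about the same. The charges are IAO charges. The labelled atoms are C5, C6, C8 and N7, the atoms of the drawn ring, and at them C6-C5 breaks, C6-C8 rises to a double bond, N7-C5 rises to a double bond and C8-N7 drops to a single bond. Signs aside, the labelled atoms bear 0.11 e more charge at the transition state than at the reactant end of the path. Take 100 steps computed alike whose labelled atoms bear over 0.10 e more charge, signs aside, at the transition state: acetonitrile in the conductor-like model lowers the barrier in 64 of them, leaves it about the same in 21 and raises it in 15; this step is among the 15 with the higher barrier; in SMD acetonitrile raises this step's barrier.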